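Faced with `[H]/[N:6]=[C:1](\N)[C:4]1(C)[N:7]=[N:5]1>>C[c:4]1[n:5][n:7][nH:6][c:1]1N`, the forecaster thought of a ring expansion. Take the left side as drawn. C4, N5 and N7 make a three-membered ring, with a double bond between the two nitrogen atoms. C4 also carries a methyl group and C1. C1 carries an amino group and a double bond to N6, and N6 bears one hydrogen. N6 and N7 are not bonded at the start. On the right side, C1, C4, N5, N7 and N6 make a five-membered ring with three nitrogen atoms in it. The methyl group stays on C4, the amino group stays on C1, and the hydrogen stays on N6, so no proton has to move. One bond forms, N6-N7, and one breaks, C4-N7.

The forecaster reasoned that N6 would act as a good internal nucleophile. It expected the amino group on C1 to feed electron density into N6 and make the attack easier. N7 should become more electrophilic as C4-N7 lengthened. The forecaster pictured the breaking and the making as one coupled motion. That coupling should keep the barrier well below that of a plain ring opening with no attacking nitrogen. Stretching the ring bond and lining up the group on C4 would still cost energy. The forecaster concluded with a single figure for the barrier. At the transition state, C4-N7 should be stretched past a normal single bond and should remain unbroken. N6-N7 should have closed in from a non-bonded separation. The step was expected to run strongly downhill, which should pull the transition state toward the reactant side. The forecaster reasoned that plenty of ring opening would be needed at that point as well. The forecaster judged the transition state central.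

Now to the energies. The level is ωB97M-V/def2-TZVP//B3LYP-D3(BJ)/def2-SVP in the gas phase and the energies are given in electronic energy, unless something else is named; a barrier is counted from the minimum at the reactant end of the path. On the geometries optimised at B3LYP-D3(BJ)/def2-SVP, the saddle point's and those of the minima on both sides, the barrier in electronic energy above the minimum at the reactant end of the path in the gas phase comes to 92.7 kcal/mol at B3LYP-D3(BJ)/def2-SVP, 99.2 kcal/mol at M06-2X/def2-TZVP and 96.1 kcal/mol at ωB97M-V/def2-TZVP. The blind forecast of 28.0 kcal/mol for the barrier in electronic energy above the minimum at the reactant end of the path at ωB97M-V/def2-TZVP//B3LYP-D3(BJ)/def2-SVP in the gas phase was 68.1 kcal/mol too low. For the whole step, the calculation reports a -25.6 kcal/mol reaction energy in electronic energy between the minima at the two ends of the path at ωB97M-V/def2-TZVP//B3LYP-D3(BJ)/def2-SVP in the gas phase.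

Next come the two bonds at the heart of the step. The ring bond C4-N7 starts out with a C4-N7 distance of 1.48 Å at the reactant end of the path. The optimised saddle point has a C4-N7 distance of 1.82 Å at the transition state. The forecast of 1.98 Å for C4-N7 was 0.16 Å too long. Turn then to the bond that closes the new ring, where the computed structure offers an N6-N7 distance of 1.35 Å at the product end of the path. The saddle point has an N6-N7 distance of 1.41 Å at the transition state. The forecast of 2.12 Å for N6-N7 was 0.71 Å too long.

How far has each bond travelled at the saddle point, and what has happened to the atoms around it? The charges are IAO charges and the bond orders are of Wiberg's kind, in the IAO basis, at B3LYP-D3(BJ)/def2-SVP. The two bonds at the heart of the step carry N6-N7 with a bond order of 1.04 at the transition state and C4-N7 with a bond order of 0.51. At C1, the two ring bonds stand as N6-C1 with a bond order of 1.42 and C1-C4 with a bond order of 0.78. The atom N5 has C4-N5 with a bond order of 1.56 and N7-N5 with a bond order of 0.91.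

The charges belong beside these values. The atom N6 opens with a charge of -0.51 e on N6 at the reactant end of the path and arrives at a charge of -0.14 e on N6 at the transition state. The atom N7 opens with a charge of -0.05 e on N7 at the reactant end of the path and arrives at a charge of -0.30 e on N7 at the transition state. The atom C4 opens with a charge of 0.12 e on C4 at the reactant end of the path and arrives at a charge of 0.24 e on C4 at the transition state.

The bond orders can also be read as progress along the change. N6-N7 stands at 86% of its change in bond order, and C4-N7 stands at 49% of its change in bond order. Set side by side, at the transition state, C4-N7 is less advanced than N6-N7. As for the sequence, along the path N6-N7 changes before C4-N7. Seen as a whole, the path has a single stage. On average the two forming and breaking bonds stand at 67% of their change in bond order at the transition state. The blind forecast that the transition state would be central does not hold: this is a late transition state.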